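The forecaster had the drawn reaction in front of it and the list of bonds that change, and it had no number from the calculation. That drawing is `C=[CH:1][N:3](C)O.N[CH:6]=[O:5]>>C=[CH:1][O:5][C@H:6](N)[N:3](C)O`. Partner A is `N[CH:6]=[O:5]`, which bears O5 and C6, and partner B is `C=[CH:1][N:3](C)O`, which bears C1 and N3.

On paper the change is easy to follow. In partner B, N3 carries a methyl group and a hydroxyl group and is bonded to C1, the inner carbon of the vinyl group. In partner A, C6 carries the amino group and is double-bonded to O5. In the product, N3 is bonded to C6 and C1 is bonded to O5. So N3-C6 and C1-O5 form, N3-C1 breaks, and C6-O5 drops to a single bond. The reacting atoms C1, N3, C6 and O5 make a ring of four atoms at the transition state.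

The forecaster reasoned that this ring would offer no pericyclic relief. It reasoned that N3-C1 would be a strong bond with some double-bond character from its conjugation with the vinyl group. It judged that the carbonyl at C6 would be a poor target for N3 because of the lone pair on the neighbouring amino nitrogen. The forecaster concluded that the barrier would be on the order of those of thermally forbidden four-centre exchanges. The forecaster expected a central transition state from this concerted four-atom geometry. N3-C1 should be stretched past its normal length and should stay uncleaved, and C1-O5 should still be long. It guessed that N3-C1 would be the shorter of the two distances because C1 would be only partway through its transfer.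

Now to the calculation. The path has a single stage, and its saddle point carries a single imaginary frequency of 580i cm-1. For the bond that has to go, the optimised structures show N3-C1 measuring 1.39 Å at the reactant end of the path and then N3-C1 measuring 1.73 Å at the transition state. The forecast of 1.85 Å for N3-C1 came out 0.12 Å too long, which counts as a hit. The new carbon-oxygen bond comes with the pair C1-O5 measuring 1.36 Å at the product end of the path and C1-O5 measuring 1.73 Å at the transition state. The forecast of 1.95 Å for C1-O5 came out 0.22 Å too long. The new bond from nitrogen to the old carbonyl carbon shows N3-C6 measuring 1.45 Å at the product end of the path and N3-C6 measuring 1.54 Å at the transition state.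

Next comes the price of all this. What follows is electronic energy at ωB97M-V/def2-TZVP on geometries from B3LYP-D3(BJ)/def2-SVP in the gas phase wherever nothing else is named, with each barrier counted from the complex of the two partners. The balance of the step is a reaction energy in electronic energy between the minima at the two ends of the path at ωB97M-V/def2-TZVP//B3LYP-D3(BJ)/def2-SVP in the gas phase that comes to 9.8 kcal/mol. The climb to the saddle point comes out as a 55.1 kcal/mol barrier in electronic energy above the complex of the two partners at ωB97M-V/def2-TZVP//B3LYP-D3(BJ)/def2-SVP in the gas phase. The blind forecast of 47.0 kcal/mol for the barrier in electronic energy above the complex of the two partners at ωB97M-V/def2-TZVP//B3LYP-D3(BJ)/def2-SVP in the gas phase came out 8.1 kcal/mol too low.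

Which way does charge run between the two partners? Bond orders are Wiberg bond orders in the IAO basis and charges are IAO charges, at B3LYP-D3(BJ)/def2-SVP. For the orbitals of the separate molecules, the gap from the HOMO of partner A to the LUMO of partner B at B3LYP-D3(BJ)/def2-SVP, 7.7 eV, is larger than the gap from the HOMO of partner B to the LUMO of partner A at B3LYP-D3(BJ)/def2-SVP, 6.4 eV. At the saddle point, partner B has given up 0.16 e of charge at the transition state, and partner A has taken up 0.16 e of charge at the transition state. The nitrogen appears as N3 with a charge of -0.04 e at the reactant end of the path and as N3 with a charge of 0.12 e at the transition state. The oxygen appears as O5 with a charge of -0.43 e at the reactant end of the path and as O5 with a charge of -0.52 e at the transition state.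

How far has each bond come? The structure has an N3-C6 bond order of 0.83, a C1-O5 bond order of 0.54 and an N3-C1 bond order of 0.60. The old carbonyl stands at a C6-O5 bond order of 1.10. N3-C6 has covered 82% of the way to its product bond order. C1-O5 has covered 51% of the way to its product bond order, and N3-C1 has covered 46% of the way to its product bond order. In the motion across the top, C1-O5 makes up 63% of the stretching of the three forming and breaking bonds in the imaginary mode, and N3-C1 makes up 33% of the stretching of the three forming and breaking bonds in the imaginary mode. Across the three bonds the calculation reports a synchronicity of 0.81 at the transition state. On average the three forming and breaking bonds stand at 60% of their change in bond order at the transition state. The blind forecast that the transition state would be central holds: this is a central transition state.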